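At the reactant end of the path, before any bond has started to change, two separate molecules are present, and the whole step as drawn is `CC(=O)[CH:3]=[N+:8]=[N-:1].CC[CH:7]=[S:6]>>CC[C@@H:7]1[N:1]=[N:8][C@@H:3](C(C)=O)[S:6]1`. The step drawn here, read from left to right, is a 1,3-dipolar cycloaddition of a diazo compound to a thiocarbonyl group.

What is the diazo molecule? It is diazoacetone, `CC(=O)[CH:3]=[N+:8]=[N-:1]`, and its reacting atoms are the chain C3, N8 and N1. C3 is double-bonded to N8, and N8 is double-bonded to N1. As drawn, N8 carries a formal positive charge and the terminal atom N1 a formal negative charge.

What stands on that chain? C3 bears one hydrogen and an acetyl group, whose carbonyl carbon is bonded directly to C3. The methyl group of the acetyl sits one atom further out, on that carbonyl carbon. N8 and N1 bear no substituent.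

What is the other molecule? It is the thioaldehyde propanethial, `CC[CH:7]=[S:6]`, and its reacting atoms are C7 and S6, joined by a double bond. C7 bears one hydrogen and an ethyl group. S6 is terminal and bears no substituent.

Which new bonds appear? Two bonds form, and each links one molecule to the other. C3-S6 joins the diazo carbon to the sulfur. N1-C7 joins the terminal nitrogen to the thiocarbonyl carbon.

What becomes of the bonds already there? No bond breaks in the drawn step. C3-N8 drops to a single bond, and S6-C7 drops to a single bond. The link between N8 and N1 is drawn double on both sides of the arrow, so the drawing shows no change there. The two formal charges of the diazo group are absent from the drawn product.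

What stands at the product end of the path? It is `CC[C@@H:7]1[N:1]=[N:8][C@@H:3](C(C)=O)[S:6]1`, a five-membered ring that runs S6, C3, N8, N1, C7 and back to S6, with one sulfur, two nitrogens and two carbons. C3 still bears its hydrogen and the acetyl group, and C7 still bears its hydrogen and the ethyl group. Both groups lie outside the ring, and both ring carbons are drawn as stereocentres.

Energies are electronic, at B3LYP-D3(BJ)/def2-SVP in the gas phase, counted from the complex of the two partners; how far a bond has come means the share made of its change in Wiberg bond order between the path's two ends. 14.3 kcal/mol is the barrier, -14.1 kcal/mol the reaction energy. The saddle point has C3-S6 at 2.45 Å (bond order 0.34) and N1-C7 at 2.13 Å (bond order 0.38). On the mean the two forming bonds have come 37% of their way at the saddle point; the 49 steps of its class computed alike show a median of 31%, eight of ten between 27% and 37%: this step lies at the upper edge of that span, within a point of its end. Up to a reaction energy of -23.1 kcal/mol, their median, these steps make up the more downhill half, with saddle points at a median of 28%; the other half at 36%: in this class the bonds have come less far at the saddle points of the more downhill steps; this step is of the less downhill half. Three classes computed alike, in the order of their median reaction energies, each with that median and with the median of how far the bonds have come at its saddle points: 95 steps of the kind a 1,5-electrocyclisation of a C-vinyl azomethine ylide: -40.9 kcal/mol, 31%; this step's own class, 49 steps: -23.1 kcal/mol, 31%; 201 steps of the kind a loss of carbon dioxide from a 1,3,4-oxathiazol-2-one to a nitrile sulfide: +8.4 kcal/mol, 62%. A next step of this step's class has 6 points to allow for around the class's median: eight of ten or more of its steps keep within that; less far the more downhill that next step is. B3LYP-D3(BJ)/def2-SVP puts this step's reaction energy too high: on the same geometries ωB97M-V/def2-TZVP gives -22.4 kcal/mol. At ωB97M-V/def2-TZVP the median reaction energy for this step's class would be about -31 kcal/mol in place of -23.1 kcal/mol. At ωB97M-V/def2-TZVP the median reaction energy for the loss of carbon dioxide from a 1,3,4-oxathiazol-2-one to a nitrile sulfide would be about +17 kcal/mol in place of +8.4 kcal/mol.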